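Which bonds change, and between which atoms, in this step: `C[C:8]#[N+:7][C-:6](CC#N)[CH:9]=[C:4](C)[CH3:1]>>C/[CH:8]=[N:7]/[C:6](CC#N)=[CH:9]\[C:4](C)=[CH2:1]`?

H1-C8 has to form and H1-C1 has to break. As drawn, from left to right, this step is a [1,6] shift of hydrogen from a methyl group, cis to the dipole on the far carbon of the vinyl group, to the nitrile carbon of a C-vinyl nitrile ylide, giving a 2-azatriene.

In the reactant, C8 carries a methyl group and is drawn with a triple bond to N7, the atom with the formal positive charge. N7 is bonded to C6, the atom with the formal negative charge. C6 also bears a cyanomethyl group and is bonded to C9, a carbon with one hydrogen. C9 is doubly bonded to C4, and C4 carries two methyl groups, one of which is C1, with H1 among its three hydrogens. In the product, H1 has passed from C1 to C8, and C8 is drawn with a double bond to N7. C1 is now a methylene end: C1-C4 rises to a double bond, C4-C9 drops to a single bond, and C9-C6 rises to a double bond. The product carries neither of the two formal charges.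

As its zero a barrier has the reactant at its lowest located minimum; all barriers rest on electronic energies from B3LYP-D3(BJ)/def2-SVP; no structure was relaxed in a solvent model: each such model acts on the gas-phase geometries as they are. For this step a barrier of 11.0 kcal/mol in the gas phase stands beside one of 12.5 kcal/mol in a conductor-like polarizable continuum model of acetonitrile: the change of medium shifts the barrier by +1.5 kcal/mol. In the class as counted, 166 steps, the median shift of the barrier is +1.2 kcal/mol; eight of ten lie between +0.8 kcal/mol and +1.5 kcal/mol; this step belongs to those counted and lies at the upper edge of that span. Should a further step of the class come up, to get the barrier in the conductor-like model of acetonitrile, add 1.2 kcal/mol to the one in the gas phase, the margin being 0.4 kcal/mol, the farthest that the span runs from its median; what the margin covers is the shift's spread among the counted steps, not a model's error. On the present step 11.0 kcal/mol plus 1.2 kcal/mol comes out at 12.2 kcal/mol; the calculation in the conductor-like model of acetonitrile gives 12.5 kcal/mol; the two lie 0.3 kcal/mol apart, inside the margin; had nothing been added, 1.5 kcal/mol would lie between the two.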